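`[Pd+:3]([c:5]1ccccc1C1C(C(=O)OC)=C(N(C(C)=C1C(=O)OC)C)C)(<-[OH:6][B-:1](O)([c:4]1ccc(cc1)F)O)<-[P:2](C)(C)c1ccccc1`

On both sides of the step Pd3 holds the aryl carbon C5 and the phosphorus P2, and O6 links Pd3 to B1. The step is `[Pd+:3]([c:5]1ccccc1C1C(C(=O)OC)=C(N(C(C)=C1C(=O)OC)C)C)(<-[OH:6][B-:1](O)([c:4]1ccc(cc1)F)O)<-[P:2](C)(C)c1ccccc1>>[Pd:3](<-[P:2](C)(c1ccccc1)C)(<-[OH:6][B:1](O)O)([c:5]1ccccc1C1C(C(=O)OC)=C(C)N(C(C)=C1C(OC)=O)C)[c:4]1ccc(cc1)F`. The step is the transmetalation of an aryl boronate to palladium. C4 leaves B1 for Pd3, and the fluorine-bearing ring travels with it. Behind both energies and geometries stands OrbMol v2, a neural network potential.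

In the starting form Pd3 carries a positive charge. Its aryl ring bears, on the carbon next to C5, a dihydropyridine ring with two methyl ester groups, two methyl groups on ring carbons and a methyl group on nitrogen. The phosphine is dimethylphenylphosphine, bound through P2. B1 carries a negative charge and holds C4, O6 and two hydroxyl groups, and a fluorine sits opposite C4 on its ring. The drawing leaves it out, but C4 bridges B1 and Pd3 from the start. In the final form B1 holds O6 and the two hydroxyl groups, with O6 still on Pd3.

The forecaster took the ring of palladium, oxygen, boron and carbon as already assembled, and judged the step to be mainly a shift of the C4 electron pair from boron onto the electrophilic metal. The weak, polarized carbon-boron bond under the pull of a positive metal pointed to a modest barrier. The fluorine was thought to reduce the nucleophilicity of C4 slightly, and the strained ring and the crowded aryl on C5 were charged some cost. For the energy of the step the forecaster counted a strong new palladium-aryl bond, neutral boric acid still held through O6, the loss of charge separation and the return of boron to its planar form, and guessed clear exothermicity. A weaker donor at O6 and the new aryl sitting opposite the phosphine were taken to limit that gain. A downhill step suggested a saddle fairly early to central, with the palladium-carbon bond already tight and the carbon-boron bond stretched only moderately.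

The potential mimics ωB97M-V with def2-TZVPD. The calculation follows the path from the starting form across the barrier to the final form. The measure is gas-phase electronic energy, from the starting form. The path crosses a saddle point 12.9 kcal/mol above the start. A single starting conformer lies behind the barrier. On the barrier the forecaster offered 10.0 kcal/mol, which is 2.9 kcal/mol too low. The end lies 5.5 kcal/mol below the start, and this step has a barrier of 18.4 kcal/mol for the way back. For end minus start the forecast came to -16.0 kcal/mol, 10.5 kcal/mol too low.

Turn now to the bond being made. Pd3-C4 is 2.40 Å in the starting form, 2.17 Å at the top of the barrier and 2.05 Å in the final form. For the forming bond at the saddle point the guess was 2.20 Å, 0.03 Å too long. The bond being broken comes next. C4-B1 is 1.65 Å in the starting form and 1.96 Å at the top of the barrier. The guess for the breaking bond at the transition state, 1.85 Å, lay 0.11 Å too short. The remaining atoms complete the picture of the step. Around Pd3, C4 faces P2 and O6 faces C5 at the top of the barrier. In the starting form the angle C5-Pd3-C4 is 110°, at the top of the barrier 96°, in the final form 88°. In the starting form the sum of the three oxygen-boron-oxygen angles at B1 is 328°, at the top of the barrier 339°, in the final form 360°. B1-O6 goes from 1.54 Å through 1.48 Å at the top of the barrier to 1.39 Å. At the top of the barrier Pd3-P2 is 2.28 Å; it is 2.23 Å in the starting form and 2.35 Å in the final form. Pd3-C5 is 1.99 Å in the starting form, 1.99 Å at the top of the barrier and 1.98 Å in the final form. Only this step of the cycle was computed.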